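In the reaction as drawn, `C/[CH:8]=[N+:2](/C)[O-:6].C[C:4](C)=[N:3]C(F)(F)F>>C[C@@H:8]1[N:2](C)[O:6][N:3](C(F)(F)F)[C:4]1(C)C`, two methyl groups sit on C4 and a trifluoromethyl group on its neighbour N3, while C8 carries one methyl group and one hydrogen, N2 carries its own methyl group, and O6 carries no substituent. The step drawn here, read from left to right, is a 1,3-dipolar cycloaddition of a nitrone to an imine. This way round is one of two ways in which these two partners could add; calculation alone does not settle which way such partners take in an experiment. The nitrone `C/[CH:8]=[N+:2](/C)[O-:6]` is a neutral molecule with separated formal charges, positive on N2 and negative on O6, and has a double bond between N2 and C8. The imine `C[C:4](C)=[N:3]C(F)(F)F` has its double bond between C4 and N3 and carries no formal charge. The product `C[C@@H:8]1[N:2](C)[O:6][N:3](C(F)(F)F)[C:4]1(C)C` is a single molecule, a ring of five atoms running C8, N2, O6, N3, C4 and closing back on C8, with no formal charges. Two bonds form: C8-C4 joins the two carbons, and O6-N3 joins the oxygen of the nitrone to the nitrogen of the imine. C8-N2 drops to a single bond, and C4-N3 drops to a single bond. The product structure carries a defined configuration at C8, which now bears four different neighbours: hydrogen, the methyl carbon, N2 and C4. The geometries come from B3LYP-D3(BJ)/def2-SVP and stay the same at both levels; electronic energies in the gas phase are used throughout; a reaction energy is the difference between the separate, relaxed molecules of the two sides. This step's reaction energy is 9.7 kcal/mol at B3LYP-D3(BJ)/def2-SVP and 8.0 kcal/mol at ωB97M-V/def2-TZVP; that is a shift of -1.7 kcal/mol. Within the class, over 73 counted steps, the median shift is -2.9 kcal/mol, with eight of ten between -5.4 kcal/mol and -1.5 kcal/mol; this step, not one of those counted, lies inside that span. For a further step in this class, the class's rule gives its reaction energy at ωB97M-V/def2-TZVP as the one at B3LYP-D3(BJ)/def2-SVP less 2.9 kcal/mol, allowing 2.5 kcal/mol (how far the span above reaches from its median); the margin is on the shift between the two levels alone, not on how accurate either level is. Worked on this step, 9.7 kcal/mol less 2.9 kcal/mol makes 6.8 kcal/mol; the value computed at ωB97M-V/def2-TZVP is 8.0 kcal/mol, 1.2 kcal/mol away, inside the margin.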